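Start with the groups on the reacting atoms, which you can read straight off the reaction as drawn: `CC(=O)[N-:7][N+:4](C)=[CH2:3].N#CC[CH:5]=[CH2:8]>>CC(=O)[N:7]1[N:4](C)[CH2:3][C@@H:5](CC#N)[CH2:8]1`. As drawn, from left to right, this step is a 1,3-dipolar cycloaddition of an azomethine imine to an alkene. What sits where in `[CH2:3]=[N+:4](C)[N-:7]C(C)=O`? N7 carries an acetyl group, bonded through its carbonyl carbon, and bears the formal negative charge. N4, its neighbour, carries a methyl group and the formal positive charge, and a double bond joins it to C3. C3 is a methylene end, with two hydrogens. And in `[CH2:8]=[CH:5]CC#N`? You find the carbon-carbon double bond between C5 and C8. C5 holds one hydrogen and a cyanomethyl group, so one methylene carbon separates the cyano group from C5. C8 is a methylene end as well, with two hydrogens.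

Which bonds have to change? Two bonds form: C3-C5 joins the methylene end of the one molecule to the substituted alkene carbon of the other, and N7-C8 joins the acetyl-bearing nitrogen to the remaining methylene end. C3-N4 drops to a single bond, and C5-C8 drops to a single bond. The acetyl, methyl and cyanomethyl groups are spectators in the drawing: none of their bonds changes. The nitrogen-nitrogen bond stays as drawn too. What is new in `CC(=O)[N:7]1[CH2:8][C@H:5](CC#N)[CH2:3][N:4]1C`? You see a five-membered ring, closed by the two new bonds, holding both nitrogens and three carbons. The formal charges are gone, and C5 is now a stereocentre, drawn as one configuration.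

On geometries from B3LYP-D3(BJ)/def2-SVP throughout: electronic energies in the gas phase, with barriers from the separated molecules. At M06-2X/def2-TZVP this step's barrier is 11.3 kcal/mol, at ωB97M-V/def2-TZVP 11.3 kcal/mol: a move by 0.0 kcal/mol. For that change the class's median is -0.2 kcal/mol over 95 steps computed alike; eight of ten lie between -0.7 kcal/mol and +0.1 kcal/mol; this step lies inside that span. Between M06-2X/def2-TZVP and ωB97M-V/def2-TZVP the class's median move is small, -0.2 kcal/mol: on a next step of this class computed alike it is the allowance that counts: 0.5 kcal/mol around the barrier at M06-2X/def2-TZVP with the median added, as in eight of ten or more of these steps. For this step too the sum came within the allowance: 11.1 kcal/mol, 0.2 kcal/mol from its barrier at ωB97M-V/def2-TZVP; with nothing added the two barriers lie 0.0 kcal/mol apart; this step is itself among the 95 steps counted.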